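`C/[C:5](N)=[CH:4]/[N:8]=[C:9](\C)N`

I start with the bonds. C9-C5 forms. That is the one new bond of the step. Nothing breaks outright as drawn. C5-C4 drops to a single bond. C4-N8 rises to a double bond. C9-N8 drops to a single bond.

Now the structures. The reactant is `C/[C:5](N)=[CH:4]/[N:8]=[C:9](\C)N`. It is an open chain. C5 carries a methyl group and an amino group. C9 carries a methyl group and an amino group too. C4 and N8 lie between them in the chain. The product is `C[C:5]1(N)[CH:4]=[N:8][C:9]1(C)N`. The whole change reads `C/[C:5](N)=[CH:4]/[N:8]=[C:9](\C)N>>C[C:5]1(N)[CH:4]=[N:8][C:9]1(C)N`.

I follow the chain: C5, C4, N8, C9. The two ends are C5 and C9. They join, so a ring closes. At the saddle point the reacting atoms form a ring of four atoms.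

The geometries come next. The saddle point and the minima on both sides were optimised at B3LYP-D3(BJ)/def2-SVP. Every other level is a single point on those geometries.

What is open? How high is the barrier? How much does the number move when the level changes? What does the product cost against the reactant?

I fix the convention now: what follows is electronic energy at B3LYP-D3(BJ)/def2-SVP in the gas phase wherever nothing else is named, with each barrier counted from the minimum at the reactant end of the path.

I take the geometry's own level as my reference. The calculation gives a barrier of 51.8 kcal/mol in electronic energy above the minimum at the reactant end of the path at B3LYP-D3(BJ)/def2-SVP in the gas phase. For the product side the calculation gives a reaction energy of 26.5 kcal/mol in electronic energy between the minima at the two ends of the path at B3LYP-D3(BJ)/def2-SVP in the gas phase.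

I keep the functional and the basis set and take the dispersion term away. The calculation gives a barrier of 52.6 kcal/mol in electronic energy above the minimum at the reactant end of the path at B3LYP/def2-SVP//B3LYP-D3(BJ)/def2-SVP in the gas phase. As for the term itself, at B3LYP-D3(BJ)/def2-SVP, in electronic energy, the D3(BJ) dispersion term moves the barrier, counted from the minimum at the reactant end of the path, by 0.9 kcal/mol, which counts as about the same. The product side comes out as a reaction energy of 27.6 kcal/mol in electronic energy between the minima at the two ends of the path at B3LYP/def2-SVP//B3LYP-D3(BJ)/def2-SVP in the gas phase.

I change the functional and the basis set. The calculation gives a barrier of 53.3 kcal/mol in electronic energy above the minimum at the reactant end of the path at M06-2X/def2-TZVP//B3LYP-D3(BJ)/def2-SVP in the gas phase. Against my reference, going from B3LYP-D3(BJ)/def2-SVP to M06-2X/def2-TZVP//B3LYP-D3(BJ)/def2-SVP, in electronic energy in the gas phase, raises the barrier, counted from the minimum at the reactant end of the path, by 1.5 kcal/mol. The product side comes out as a reaction energy of 23.2 kcal/mol in electronic energy between the minima at the two ends of the path at M06-2X/def2-TZVP//B3LYP-D3(BJ)/def2-SVP in the gas phase.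

One functional is left, with the same basis set as the one just used. The calculation gives a barrier of 50.9 kcal/mol in electronic energy above the minimum at the reactant end of the path at ωB97M-V/def2-TZVP//B3LYP-D3(BJ)/def2-SVP in the gas phase. The product side comes out as a reaction energy of 19.8 kcal/mol in electronic energy between the minima at the two ends of the path at ωB97M-V/def2-TZVP//B3LYP-D3(BJ)/def2-SVP in the gas phase. Against my reference, going from B3LYP-D3(BJ)/def2-SVP to ωB97M-V/def2-TZVP//B3LYP-D3(BJ)/def2-SVP, in electronic energy in the gas phase, moves the barrier, counted from the minimum at the reactant end of the path, by 0.8 kcal/mol, which counts as about the same.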